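Notes to self on the haloketene pair. Read the drawn structures before anything else. The ketene `O=[C:2]=[CH:6]Cl` meets the cyclic enol ether `C1C[CH:7]=[CH:1]O1`, and the whole step is `O=[C:2]=[CH:6]Cl.C1C[CH:7]=[CH:1]O1>>O=[C:2]1[C@H:6](Cl)[C@H:7]2CCO[C@@H:1]12`. C2 is the carbonyl carbon of the ketene, and C6 is its terminal carbon. C1 is the alkene carbon that bears the ring oxygen, and C7 is its neighbour in the ring. C6-C7 forms and C2-C1 forms, which gives a cyclobutanone fused to the oxygen ring. The one change sits directly on C6, an atom that takes a new bond: chlorine there in one member, bromine in the other, `O=[C:2]=[CH:6]Br`.

The forecaster reasoned that the halogen would act as a spectator on the ketene. It reasoned that chlorine should pull electron density by induction more strongly than bromine. The forecaster thought that the size of bromine would count against the bromo member, while its polarizability could help that member. The forecaster judged that these effects would oppose one another. The two barriers were therefore expected to come out about the same.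

A convention is needed now: unless something else is named, an energy here is an electronic energy at ωB97M-V/def2-TZVP on geometries from B3LYP-D3(BJ)/def2-SVP in the gas phase, and a barrier is counted from the separated molecules. As to which member has which barrier, the blind forecast that the two barriers would come out about the same does not hold: the barrier in electronic energy above the separated molecules at ωB97M-V/def2-TZVP//B3LYP-D3(BJ)/def2-SVP in the gas phase for the chloro member, 22.1 kcal/mol, is lower than that for the bromo member, 23.9 kcal/mol. The blind forecast of 0.5 kcal/mol for the gap between the two barriers in electronic energy above the separated molecules at ωB97M-V/def2-TZVP//B3LYP-D3(BJ)/def2-SVP in the gas phase came out 1.3 kcal/mol too small. Going from one halogen to the other, the barrier in electronic energy above the separated molecules at ωB97M-V/def2-TZVP//B3LYP-D3(BJ)/def2-SVP in the gas phase of the bromo member lies 1.8 kcal/mol above that of the chloro member.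

Now the two transition states, starting at the bond to the substituted carbon. For what comes next, the bond orders are of Wiberg's kind, in the IAO basis and the charges are IAO charges, at B3LYP-D3(BJ)/def2-SVP. In the optimised chloro structure, C2-C1 at the transition state of the chloro member, 1.73 Å, is shorter than C6-C7, 2.58 Å, and at the transition state of the chloro member, C2-C1 is further along than C6-C7. With bromine on C6, C6-C7 at the transition state of the bromo member, 2.55 Å, is longer than C2-C1, 1.74 Å, and at the transition state of the bromo member, C6-C7 is less advanced than C2-C1. Along the path, the transition state is central in both members. Set side by side, the two members are about the same in the C6-C7 distance, the C2-C1 distance, the charge on C2, the charge on C1 and the charge on C7, all at the transition state. The atom that carries the halogen is the one left to check: the charge on C6 at the transition state of the bromo member, -0.33 e, is more negative than that at the transition state of the chloro member, -0.27 e. Where the step ends, the reaction energy in electronic energy between the separate, relaxed molecules of the two sides at ωB97M-V/def2-TZVP//B3LYP-D3(BJ)/def2-SVP in the gas phase for the bromo member, -29.9 kcal/mol, is higher than that for the chloro member, -31.0 kcal/mol. A final check at the level of the geometries themselves: the barrier in electronic energy above the separated molecules at B3LYP-D3(BJ)/def2-SVP in the gas phase for the bromo member, 18.2 kcal/mol, is higher than that for the chloro member, 16.4 kcal/mol.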